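On seeing `[CH3:5][C:1](C)(C)[O:7][C:2](=[O:3])N(C1=C(C(=O)c2ccccc2C1=O)O)c1c(cccc1C)C>>[O:7]=[C:2](N(C1C(=O)c2c(C(=O)C=1O)cccc2)c1c(C)cccc1C)[OH:3].[C:1](=[CH2:5])(C)C`, the forecaster pictured a concerted cyclic transition state, with O3 reaching back for H5 on C5. The reaction is a loss of isobutene from a tert-butyl carbamate. What can be read from the drawing alone? O7 joins the carbonyl carbon C2 to C1, and O3 is the carbonyl oxygen on C2. C5 is one of the three methyl carbons on C1, and H5 is one of its hydrogens. O7-C1 and C5-H5 break, and O3-H5 forms. C2-O3 falls to a single bond, while C2-O7 and C1-C5 each rise to a double bond. Three things have to be known: how high the barrier is, how far each bond has changed at the saddle point, and where H5 sits between C5 and O3.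

The forecaster expected C1 to carry positive charge at the transition state. It reasoned that cleavage of O7-C1 would run ahead, giving a tight ion pair of a tert-butyl cation and a carbamate anion. The forecaster reasoned that the electron-poor hydroxynaphthoquinone ring on nitrogen would draw the lone pair away from the carbonyl. It judged that this would make the carbamate a better leaving group and lower the barrier. It also expected a less basic O3, and it thought the gain would be limited. The forecaster judged that a carbamate would need somewhat less than a simple tert-butyl ester in the gas phase. For H5, the forecaster expected a nearly central position between a strongly basic oxygen and an acidic methyl group. It reasoned that the proton would be in mid-flight at the energy peak, slightly closer to carbon than to oxygen.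

Each of these claims needs a number, and each number needs a definition. The source of both geometries and energies is OrbMol v2, which is a neural network potential. The potential was trained to match ωB97M-V in def2-TZVPD. The electronic energies were corrected by a small network taught on related steps at the potential's target DFT level. Counting starts at the minimum at the start of the path, in gas-phase free energy (low modes treated after Grimme, 298 K, 1 atm).

How high is the climb? The computation yields a 36.1 kcal/mol barrier. The blind forecast of 33.0 kcal/mol for the barrier proved 3.1 kcal/mol too low. And what separates the reactant from the products? Here the answer is an energy change of 8.7 kcal/mol, from the first minimum to the last, with the products still together as one complex. A single starting conformer stands behind the barrier.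

Now the bond that holds the tert-butyl group. The reactant has an O7-C1 length of 1.46 Å at the reactant end, and the saddle point has an O7-C1 separation of 2.20 Å in the transition state. A length alone says little about the other bonds, so a second measure is needed. GFN2-xTB gave the Wiberg bond orders. What does the carbamate carbon look like at the transition state? The optimised structure has C2-O3 with a bond order of 1.36 in the transition state and C2-O7 with a bond order of 1.46. Around C1 it has O7-C1 with a bond order of 0.19 and C1-C5 with a bond order of 1.37. What of the two bonds to H5? Their values are C5-H5 with a bond order of 0.54 and O3-H5 with a bond order of 0.28.

Bond orders give no distances, so the lengths come next. The reactant has C5-H5 at 1.09 Å at the start of the path, and the saddle point has C5-H5 of length 1.25 Å at the transition state. The guess of 1.28 Å for C5-H5 turned out 0.03 Å too long. On the oxygen side, the product has an O3-H5 length of 0.98 Å in the path's last minimum, and the saddle point has O3-H5 at 1.40 Å in the transition structure. The forecast of 1.34 Å for O3-H5 lay 0.06 Å too short. Thermal terms come from the uncorrected potential.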